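What can be trusted before any energy is named? Only the drawing: `c1c(C(C)(C)C)cc2c(c1)n(CC(C)C)c(c([c:1]2[O-:8])C)=O.[CH3:9][Cl:7]>>C(C(C)C)n1c2ccc(cc2[c:1]([O:8][CH3:9])c(C)c1=O)C(C)(C)C.[Cl-:7]` On the left, O8 bears the negative charge and is bonded to C1, a ring carbon. C1 has two ring neighbours: the carbon that bears the methyl group and a ring-fusion carbon. The methyl-bearing carbon is bonded in turn to the ring carbonyl carbon, the ring nitrogen carries an isobutyl group, and a tert-butyl group stands on the benzene ring. C9 carries three hydrogens and Cl7. Between the two sides, O8-C9 forms and C9-Cl7 breaks, and Cl7 appears on the right as chloride. As drawn, the step is an SN2 attack on an alkyl halide by an aryloxide.

How high is the barrier of this step, then? And what has to be specified before that question has one answer: which kind of energy, and counted from where? Fix for all that comes the setting: gas-phase electronic energy, with barriers measured from the separated molecules, except where stated. A neural network potential named OrbMol v2 supplied the geometries and energies. The calculation assigns the step a barrier of 10.1 kcal/mol in electronic energy above the separate molecules. The barrier comes from a single initial conformer.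

Is bare electronic energy the kind to quote? The alternative here is free energy with a treatment of low modes. In the treatment after Grimme, each vibration's entropy lies between that of a harmonic oscillator and that of a free rotor, the softer the vibration the closer to the rotor, while zero-point energy and enthalpy stay harmonic. What does the change of kind do? The barrier measured from the isolated molecules rises by 12.1 kcal/mol when free energy (Grimme's treatment of low modes, at 298 K and 1 atm) is used instead of electronic energy. On that footing the step has a barrier of 22.2 kcal/mol in free energy above the separated molecules.

A sceptic then asks about the zero itself: do the two partners count as separated molecules, or as a pair held together? In electronic energy, the same saddle point has a barrier of 19.1 kcal/mol in electronic energy above the complex of both partners, and from the partners' complex the electronic barrier is 9.0 kcal/mol higher than from the separate molecules. In free energy, it has a barrier of 20.8 kcal/mol in free energy above the complex of both partners. The potential mimics ωB97M-V in def2-TZVPD.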